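`Cl[B:5](Cl)[CH2:7]/[CH:4]=[CH:3]/c1ccoc1>>Cl[B:5](Cl)[C@H:3](c1ccoc1)[CH:4]=[CH2:7]`

`N#CC/[CH:3]=[CH:4]/[CH2:7][B:5](Cl)Cl>>N#CC[C@H:3]([CH:4]=[CH2:7])[B:5](Cl)Cl`

Taken from left to right as drawn, each of the two reactions is a 1,3-borotropic shift of an allylboron compound.

The single change between the two structures is the group on C3: the 3-furyl ring in the 3-furyl member, and in the cyanomethyl member the cyanomethyl group, a methylene carbon bearing the cyano group. In each member the left-hand side is one molecule. Its boron atom B5, bearing two chlorine atoms, is bonded to the methylene carbon C7; C7 is joined to C4, and C4 is doubly bonded to C3. The right-hand side is also one molecule, an isomer of the first, in which B5 is bonded to C3 and the atoms C4 and C7 make up a terminal vinyl group. In both members the right-hand side has a bond that the left-hand side lacks, B5-C3, and the B5-C7 bond is lost. C7-C4 rises to a double bond, and C4-C3 drops to a single bond.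

The changed group stands directly on C3 on both sides, and C3 is one of the atoms whose bonds change. On the left-hand side, C3 is a doubly bonded carbon bearing the group, one hydrogen and C4, with B5 three bonds away. On the right-hand side, C3 bears the group, one hydrogen, C4 and B5, four different substituents.

Reactants and products keep the structures optimised at B3LYP-D3(BJ)/def2-SVP, where their harmonic frequencies are computed as well; the level B3LYP-D3(BJ)/def2-SVP and the gas phase are common to the four reaction energies; lower means more negative or less positive, and a lower member is named only where the two differ by more than 1.0 kcal/mol; one definition serves both members: right-hand side less left-hand side, taken between the reactant and the product, each at its lowest located minimum; free energy is meant at 298.15 K, with each molecule as an ideal gas at 1 atm.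

In electronic energy, 6.9 kcal/mol is computed as the reaction energy of the 3-furyl member, 1.7 kcal/mol as that of the cyanomethyl member; the two differ by 5.2 kcal/mol, with the cyanomethyl member the lower.

For the reaction energy in free energy the calculation returns 6.7 kcal/mol for the 3-furyl member and 2.8 kcal/mol for the cyanomethyl member: a difference of 3.9 kcal/mol, and the cyanomethyl member lies lower.

Subtracting the 3-furyl member's reaction energy from the cyanomethyl member's gives the energy of a formal exchange: the cyanomethyl member's reaction forwards, the 3-furyl member's backwards.

From electronic energy to free energy, -0.2 kcal/mol is the shift of the 3-furyl member's reaction energy and +1.1 kcal/mol that of the cyanomethyl member's; the difference was -5.2 kcal/mol and becomes -3.9 kcal/mol: a change of 1.3 kcal/mol.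

From 93 reactions of this class 128 pairs were formed and counted: one reaction energy shifts by 0.7 kcal/mol and a pair's difference by 1.3 kcal/mol (median sizes); in eight pairs out of ten the difference changes by 2.0 kcal/mol at most; of 103 pairs with a lower member in electronic energy, that member is still the lower in free energy in 96, the other one in none, and the call is too close in 7; this pair is one of the pairs counted for the class.

For a pair of the class that was not counted, take the difference in free energy to be its value in electronic energy: within 2.0 kcal/mol of that value eight times out of ten; of the 103 ranked pairs the ranking survives in 96; single reaction energies are shifted no more than differences in this class: 0.7 kcal/mol against 1.3 kcal/mol in the median; the counts compare one setting with the other and give no verdict on the harmonic treatment.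

In this pair the difference changes by 1.3 kcal/mol, within the rule's 2.0 kcal/mol; in electronic energy as in free energy, the lower reaction energy belongs to the cyanomethyl member.

How often such an estimate holds was counted on some computed cases of the class; for further cases it may hold less often.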